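In `C[C:9](=[CH2:3])[CH-:1][N+:8](C1CCC1)=[CH2:5]>>C[C:9]1=[CH:1][N:8](C2CCC2)[CH2:5][CH2:3]1`, a methyl group sits on C9 and a cyclobutyl group on N8, and each of these two atoms stands next to a carbon that must gain a partner: C3 beside C9, C5 beside N8. As drawn, from left to right, this step is a 1,5-electrocyclisation of a C-vinyl azomethine ylide.

What is the reactant? It is an open chain of five atoms, C3, C9, C1, N8 and C5, with two formal charges on neighbouring atoms: N8 bears the plus charge and C1, which carries one hydrogen, the minus charge. A double bond joins C9 to C3 and another joins N8 to C5, and both C3 and C5 are methylene ends.

Which bonds change? C5-C3 forms. C9-C3 drops to a single bond, N8-C5 drops to a single bond, and C1-C9 rises to a double bond.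

What is the product? It is a neutral molecule with a five-membered ring through C3, C9, C1, N8 and C5. The plus charge on N8 and the minus charge on C1 are both absent from it, and N8 now has three single bonds.

The structures are the gas-phase ones throughout, and a solvent model is laid on them in single-point calculations; all barriers rest on electronic energies from B3LYP-D3(BJ)/def2-SVP; each barrier stands above the reactant at its lowest located minimum. This step's barrier is 10.4 kcal/mol in a conductor-like polarizable continuum model of acetonitrile and 9.9 kcal/mol in the SMD (solvation model based on density) continuum model of acetonitrile; that makes a shift of -0.5 kcal/mol. Taking the 169 counted steps of the class together, the barrier shifts by a median of -0.5 kcal/mol, in eight of ten steps by -0.6 kcal/mol to -0.3 kcal/mol; this step belongs to those counted and lies within that span. Where a further step of this class comes in, its barrier in the conductor-like model of acetonitrile less 0.5 kcal/mol stands for the one in the SMD model of acetonitrile; the margin on that is 0.2 kcal/mol (so far does the span reach from its median); the margin tells how well the one model's barrier can stand in for the other's, nothing on either model's accuracy. For the step at hand, 10.4 kcal/mol less 0.5 kcal/mol gives 9.9 kcal/mol, the very value computed in the SMD model of acetonitrile, to the tenth; without the 0.5 kcal/mol of the rule the gap is 0.5 kcal/mol.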